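What has to be made and broken in `c1coc(C[C:7]#[CH:3])n1.C[S:1][OH:4]>>C[S@:1](/[CH:3]=[CH:7]/Cc1ncco1)=[O:4]`? C7-H4 and C3-S1 form, and O4-H4 breaks. H4 leaves O4 of the sulfenic acid and ends on C7, while S1 ends on C3, the terminal carbon of the alkyne. C7-C3 is drawn triple on the left and double on the right, and S1-O4 goes from single to double. The five-membered ring, joined through a methylene group to C7, is drawn alike on both sides.

The step drawn here, read from left to right, is a syn addition of a sulfenic acid to an alkyne over five centres, giving the vinyl sulfoxide.

The saddle point and the minima on both sides were optimised at B3LYP-D3(BJ)/def2-SVP, and every other level here is a single point on those structures. A sceptic needs three things before quoting anything for this step. How high is the barrier? What is the reaction energy? And how far do those numbers differ from level to level?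

Unless something else is named, an energy here is an electronic energy at B3LYP-D3(BJ)/def2-SVP in the gas phase and a barrier is counted from the separated molecules. The step has a barrier of 8.6 kcal/mol at B3LYP-D3(BJ)/def2-SVP in the gas phase, in electronic energy, above the separated molecules. It comes with a -28.0 kcal/mol reaction energy at B3LYP-D3(BJ)/def2-SVP in the gas phase, in electronic energy, between the separate, relaxed molecules of the two sides.

One level is one answer, so the next question concerns the basis set. Take the levels that share the geometry's functional. The first of them yields a barrier of 9.3 kcal/mol at B3LYP-D3(BJ)/6-31G(d)//B3LYP-D3(BJ)/def2-SVP in the gas phase, in electronic energy, above the separated molecules. Its reaction figure is a -32.8 kcal/mol reaction energy at B3LYP-D3(BJ)/6-31G(d)//B3LYP-D3(BJ)/def2-SVP in the gas phase, in electronic energy, between the separate, relaxed molecules of the two sides. How far does that barrier stand from the reference value? With B3LYP-D3(BJ)/def2-SVP as the reference, B3LYP-D3(BJ)/6-31G(d)//B3LYP-D3(BJ)/def2-SVP moves the barrier, counted from the separated molecules, by no more than 0.7 kcal/mol, in electronic energy in the gas phase: the two values count as about the same.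

The second brings a barrier of 11.1 kcal/mol at B3LYP-D3(BJ)/def2-TZVP//B3LYP-D3(BJ)/def2-SVP in the gas phase, in electronic energy, above the separated molecules. Beside it stands a -33.8 kcal/mol reaction energy at B3LYP-D3(BJ)/def2-TZVP//B3LYP-D3(BJ)/def2-SVP in the gas phase, in electronic energy, between the separate, relaxed molecules of the two sides. What is the shift this time? With B3LYP-D3(BJ)/def2-SVP as the reference, B3LYP-D3(BJ)/def2-TZVP//B3LYP-D3(BJ)/def2-SVP gives a barrier, counted from the separated molecules, that is 2.5 kcal/mol higher, in electronic energy in the gas phase.

What happens with another functional on the same structures? One new level yields a barrier of 5.9 kcal/mol at PBE0-D3(BJ)/def2-SVP//B3LYP-D3(BJ)/def2-SVP in the gas phase, in electronic energy, above the separated molecules. For the two sides it gives a -32.6 kcal/mol reaction energy at PBE0-D3(BJ)/def2-SVP//B3LYP-D3(BJ)/def2-SVP in the gas phase, in electronic energy, between the separate, relaxed molecules of the two sides. Once again, how large is the shift? With B3LYP-D3(BJ)/def2-SVP as the reference, PBE0-D3(BJ)/def2-SVP//B3LYP-D3(BJ)/def2-SVP gives a barrier, counted from the separated molecules, that is 2.7 kcal/mol lower, in electronic energy in the gas phase.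

Its partner with the triple-zeta basis set gives a barrier of 7.3 kcal/mol at PBE0-D3(BJ)/def2-TZVP//B3LYP-D3(BJ)/def2-SVP in the gas phase, in electronic energy, above the separated molecules. The reaction figure there is a -39.1 kcal/mol reaction energy at PBE0-D3(BJ)/def2-TZVP//B3LYP-D3(BJ)/def2-SVP in the gas phase, in electronic energy, between the separate, relaxed molecules of the two sides. The shift needs checking too. With B3LYP-D3(BJ)/def2-SVP as the reference, PBE0-D3(BJ)/def2-TZVP//B3LYP-D3(BJ)/def2-SVP gives a barrier, counted from the separated molecules, that is 1.3 kcal/mol lower, in electronic energy in the gas phase.

One level remains to be asked. It yields a barrier of 14.7 kcal/mol at ωB97X-D/def2-TZVP//B3LYP-D3(BJ)/def2-SVP in the gas phase, in electronic energy, above the separated molecules. Its figure for the two sides is a -33.9 kcal/mol reaction energy at ωB97X-D/def2-TZVP//B3LYP-D3(BJ)/def2-SVP in the gas phase, in electronic energy, between the separate, relaxed molecules of the two sides. And the last shift? With B3LYP-D3(BJ)/def2-SVP as the reference, ωB97X-D/def2-TZVP//B3LYP-D3(BJ)/def2-SVP gives a barrier, counted from the separated molecules, that is 6.1 kcal/mol higher, in electronic energy in the gas phase.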